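Bonds to track, by label, in `C[C:6]1(C)[N:2]=[N:4][C:7]2(CCCCC2)[S:9]1>>C[C:6](C)=[S+:9][C-:7]1CCCCC1.[N:2]#[N:4]`: C6-N2 and N4-C7, both inside the five-membered ring. As drawn, from left to right, this step is a loss of dinitrogen from a 2,5-dihydro-1,3,4-thiadiazole to a reactive thiocarbonyl ylide, which goes on to a thiirane in the Barton-Kellogg olefination. Note to self: one molecule on the left, two on the right, and none of the three carries a net charge. The ring runs C6, N2, N4, C7, S9 and back to C6, which makes two carbons, two nitrogens and one sulfur. N2 and N4 share a double bond, and neither nitrogen has a hydrogen. C6 carries two methyl groups. C7 is a spiro centre: it has no hydrogen and is also a member of a cyclohexane ring of six carbons. S9 links C6 and C7 and has no substituent of its own. Now the changes. C6-N2 breaks, N4-C7 breaks, and the five-membered ring opens. No bond is drawn between atoms that were apart in the reactant. N2 and N4 make up dinitrogen, with a triple bond between them. In the ylide, C6-S9 rises to a double bond, S9 bears a formal positive charge and C7 bears a formal negative charge. Both barriers start from the reactant at its lowest located minimum; B3LYP-D3(BJ)/def2-SVP is the level of geometries, harmonic frequencies and energies alike; the gas is ideal, 1 atm, 298.15 K; in this class one molecule passes through the saddle point. To reach a free energy of activation the electronic barrier is corrected for zero-point energy, for thermal enthalpy and, through minus the temperature times its change, for entropy. On this step a correction of -3.5 kcal/mol links the electronic barrier, 36.3 kcal/mol, to the barrier in free energy, 32.8 kcal/mol. The entropy term alone comes to -1.2 kcal/mol: a single molecule keeps its translation and nearly all its rotation on the way to the saddle point. -2.4 kcal/mol is the median correction over 36 of the class's steps, and -3.5 kcal/mol to -1.8 kcal/mol holds four in five of them; the step told here lies at the lower end of that range. On a further step of the class take 2.4 kcal/mol off the electronic barrier and keep a margin of 1.1 kcal/mol: that held in at least four of five counted steps. 36.3 kcal/mol less 2.4 kcal/mol leaves 33.9 kcal/mol; computed: 32.8 kcal/mol; the gap, 1.1 kcal/mol, lies inside the margin.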